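Trace the step `FC(F)(F)[N+:9](=[O:1])[O-:3].C[C:8]#[C:5]C>>C[C:8]1=[C:5](C)[O:3][N:9](C(F)(F)F)[O:1]1` along its computed path, from the reactants to the product.

The structures come before any number. N9 is the nitrogen of the nitro group: it carries the trifluoromethyl group and the two oxygens O1 and O3, with O1 drawn double to it and O3 drawn single. Those two oxygens are the reacting atoms of this partner, and they sit on the same nitrogen. The trifluoromethyl group stands next to them on N9, and its three fluorines stay on their carbon in the product. In the alkyne, C8 and C5 are joined by a triple bond, and each of them bears one methyl group, so the two ends of that triple bond carry the same group. Both methyl groups stay where they are in the product.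

The step drawn here, read from left to right, is a 1,3-dipolar cycloaddition of a nitro compound to an alkyne.

For the bonds, charges are IAO charges and bond orders are Wiberg bond orders in the IAO basis. In the drawn product O1 is bound to C8 and O3 to C5, so a ring of five atoms closes, running through O1, N9, O3, C5 and C8. Two bonds form, O1-C8 and O3-C5. O1-N9 drops to a single bond, and C8-C5 stands as a double bond in the ring. No hydrogen moves anywhere in the step, and no group leaves.

Unless something else is named, an energy here is an electronic energy at B3LYP-D3(BJ)/def2-SVP in the gas phase, and a barrier is counted from the complex of the two partners. Where on the path does the transition state lie? The transition state comes at 48% of the stretch of the path in which the bonds change. The atoms to look at there are the two oxygens O1 and O3 and the two alkyne carbons C8 and C5. 48% into the stretch of the path in which the bonds change, the electronic energy at B3LYP-D3(BJ)/def2-SVP in the gas phase stands at 25.4 kcal/mol above the complex of the two partners; O1-C8 is 2.00 Å long (bond order 0.38), O3-C5 is 2.01 Å long (0.38). How high is the barrier? The calculation gives a barrier in electronic energy above the complex of the two partners at B3LYP-D3(BJ)/def2-SVP in the gas phase that comes to 25.4 kcal/mol. Beside it stands a barrier in electronic energy above the complex of the two partners at ωB97M-V/def2-TZVP//B3LYP-D3(BJ)/def2-SVP in the gas phase that comes to 29.2 kcal/mol.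

Which of the two new bonds has come further at the transition state? O1-C8 and O3-C5 are about equally far along at the transition state. Do O1-C8 and O3-C5 change together or one after the other? Along the path O1-C8 and O3-C5 change together. Where does each reach the midpoint of its change? O1-C8 reaches half of its change at 55% of the stretch of the path in which the bonds change, and O3-C5 reaches half of its change at 56% of that stretch. Along the path the bonds change in one stage.

Now O1-C8 and O3-C5 again, on the product side of the transition state. 99% into the stretch of the path in which the bonds change, the electronic energy at B3LYP-D3(BJ)/def2-SVP in the gas phase stands at 13.6 kcal/mol below the complex of the two partners; O1-C8 is 1.49 Å long (bond order 0.91), O3-C5 is 1.49 Å long (0.91). The point at 99% of that stretch is not the path's end: its energy stands 9.4 kcal/mol above the minimum at the product end of the path. The calculation finds a reaction energy of -23.0 kcal/mol in electronic energy between the minima at the two ends of the path at B3LYP-D3(BJ)/def2-SVP in the gas phase.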